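`[OH:2][N:5]=[CH2:6].O=[C:3]=[NH:9]`

Two bonds have to be made and one has to be broken: C6-C3 forms, N9-H2 forms, and O2-H2 breaks. In `[CH2:6]=[N:5][OH:2]`, O2 carries H2 and N5 is doubly bonded to the methylene carbon C6; in `[NH:9]=[C:3]=O`, the central carbon C3 is doubly bonded to N9. In the product `[NH2:9][C:3](=O)[CH2:6][N:5]=[O:2]`, C3 is bonded to C6, to N9 and to its oxygen, and N9 carries the former H2. The drawn structures also require three changes of bond order: C3-N9 drops to a single bond, C6-N5 drops to a single bond, and N5-O2 rises to a double bond. At the saddle point the reacting atoms form a ring of six atoms.

The saddle point and the minima on both sides were optimised at B3LYP-D3(BJ)/def2-SVP, and each of the other two levels is a single point on those geometries. How high is the barrier at the geometry's own level? How far does the number differ at each of the others? The discussion concerns these three levels and this one saddle point. The level is B3LYP-D3(BJ)/def2-SVP in the gas phase and the energies are given in electronic energy, unless something else is named; a barrier is counted from the separated molecules.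

The calculation places the step at a barrier in electronic energy above the separated molecules at B3LYP-D3(BJ)/def2-SVP in the gas phase that comes to 26.7 kcal/mol. The next level to consider keeps the basis set, and the single point there yields a barrier in electronic energy above the separated molecules at B3LYP/def2-SVP//B3LYP-D3(BJ)/def2-SVP in the gas phase that comes to 30.6 kcal/mol. Going from B3LYP-D3(BJ)/def2-SVP to B3LYP/def2-SVP//B3LYP-D3(BJ)/def2-SVP, in electronic energy in the gas phase, raises the barrier, counted from the separated molecules, by 3.9 kcal/mol.

The remaining level differs in both functional and basis set. Its single point arrives at a barrier in electronic energy above the separated molecules at M06-2X/def2-TZVP//B3LYP-D3(BJ)/def2-SVP in the gas phase that comes to 35.0 kcal/mol. Going from B3LYP-D3(BJ)/def2-SVP to M06-2X/def2-TZVP//B3LYP-D3(BJ)/def2-SVP, in electronic energy in the gas phase, raises the barrier, counted from the separated molecules, by 8.4 kcal/mol.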